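For the step `C/[CH:1]=[N+:5](/C)[O-:9].c1cc([C:6]#[CH:2])co1>>C[C@@H:1]1[N:5](C)[O:9][C:6](c2ccoc2)=[CH:2]1`, how high is the barrier at each level of theory available on one set of optimised structures, and what shift does each level bring?

Two bonds have to be made, C1-C2 and O9-C6, and neither of the drawn bonds in the two molecules is lost outright. C1 is the nitrone carbon that carries a methyl group and a hydrogen, and O9 is the nitrone oxygen, bonded to N5, which carries the other methyl group. On the alkyne, C2 is the end that bears hydrogen and C6 is the carbon that bears the furan ring. C1-N5 is a double bond in the nitrone and drops to a single bond in the product. C2-C6 is a triple bond in the alkyne and a double bond in the product. The drawn product is a five-membered ring of C1, N5, O9, C6 and C2, with the furan ring on C6. The step drawn here, read from left to right, is a 1,3-dipolar cycloaddition of a nitrone to an alkyne.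

At the saddle point the reacting atoms form a ring of five atoms. That saddle point and the minima on both sides were optimised at B3LYP-D3(BJ)/def2-SVP in the gas phase, and every other level here is a single point on those geometries.

Two questions open the answer: how high is the barrier at the geometry's own level, and what is the reaction energy there? Unless the sentence names something else, read every energy as electronic energy at B3LYP-D3(BJ)/def2-SVP in the gas phase and every barrier as measured from the separated molecules. The calculation arrives at a barrier of 7.4 kcal/mol at B3LYP-D3(BJ)/def2-SVP in the gas phase, in electronic energy, above the separated molecules. For the step as a whole it has a reaction energy of -49.4 kcal/mol at B3LYP-D3(BJ)/def2-SVP in the gas phase, in electronic energy, between the separate, relaxed molecules of the two sides.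

What stands there once the dispersion term is taken off, with functional and basis set kept? On those geometries the step has a barrier of 14.5 kcal/mol at B3LYP/def2-SVP//B3LYP-D3(BJ)/def2-SVP in the gas phase, in electronic energy, above the separated molecules. Its counterpart for the whole step is a reaction energy of -43.1 kcal/mol at B3LYP/def2-SVP//B3LYP-D3(BJ)/def2-SVP in the gas phase, in electronic energy, between the separate, relaxed molecules of the two sides. At B3LYP-D3(BJ)/def2-SVP, in electronic energy, the D3(BJ) dispersion term lowers the barrier, counted from the separated molecules, by 7.1 kcal/mol.

The next question concerns the basis set alone, with the dispersion term back in place. Here, on the same geometries, the calculation yields a barrier of 12.7 kcal/mol at B3LYP-D3(BJ)/def2-TZVP//B3LYP-D3(BJ)/def2-SVP in the gas phase, in electronic energy, above the separated molecules. Beside it stands a reaction energy of -41.9 kcal/mol at B3LYP-D3(BJ)/def2-TZVP//B3LYP-D3(BJ)/def2-SVP in the gas phase, in electronic energy, between the separate, relaxed molecules of the two sides. From B3LYP-D3(BJ)/def2-SVP to B3LYP-D3(BJ)/def2-TZVP//B3LYP-D3(BJ)/def2-SVP the barrier, counted from the separated molecules, rises by 5.3 kcal/mol; both barriers are in electronic energy in the gas phase.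

Two single points remain, both with another functional, and they differ from each other in the basis set. The first of them comes to a barrier of 9.1 kcal/mol at M06-2X/6-31G(d)//B3LYP-D3(BJ)/def2-SVP in the gas phase, in electronic energy, above the separated molecules. With it goes a reaction energy of -55.5 kcal/mol at M06-2X/6-31G(d)//B3LYP-D3(BJ)/def2-SVP in the gas phase, in electronic energy, between the separate, relaxed molecules of the two sides. From B3LYP-D3(BJ)/def2-SVP to M06-2X/6-31G(d)//B3LYP-D3(BJ)/def2-SVP the barrier, counted from the separated molecules, rises by 1.7 kcal/mol; both barriers are in electronic energy in the gas phase.

The second comes to a barrier of 14.2 kcal/mol at M06-2X/def2-TZVP//B3LYP-D3(BJ)/def2-SVP in the gas phase, in electronic energy, above the separated molecules. With it goes a reaction energy of -47.3 kcal/mol at M06-2X/def2-TZVP//B3LYP-D3(BJ)/def2-SVP in the gas phase, in electronic energy, between the separate, relaxed molecules of the two sides. From B3LYP-D3(BJ)/def2-SVP to M06-2X/def2-TZVP//B3LYP-D3(BJ)/def2-SVP the barrier, counted from the separated molecules, rises by 6.8 kcal/mol; both barriers are in electronic energy in the gas phase.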